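`O(C)c1c[c:2]c(ccc1=O)N(C[CH:1]=[CH2:4])C(C(OC)=O)=O`

How close do C4 and C2 stand at the transition state of this step? I write the step down: `O(C)c1c[c:2]c(ccc1=O)N(C[CH:1]=[CH2:4])C(C(OC)=O)=O>>[CH:1]1[CH2:4][c:2]2cc(c(=O)ccc2N(C1)C(=O)C(OC)=O)OC`. In kind, the step is a six-membered ring closure by an aryl radical on an allyl group.

I read the reactant. Nitrogen carries three groups: the allyl chain, a chain of two carbonyls capped by a methyl ester, and a seven-membered carbon ring. That ring bears a ring carbonyl and a methoxy group. C2 is the radical carbon, and it neighbours the ring carbon that holds nitrogen. C1 and C4 make up the alkene of the allyl chain, with C4 as its methylene end.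

I list the changes. C4-C2 forms. C4-C1 drops to a single bond. No bond breaks in the drawing. In the product, the unpaired electron sits on C1.

Two questions stay open. How far apart are C4 and C2 at the saddle point? How much has the alkene bond stretched there? I take the reactant alkene: it shows C4-C1 measuring 1.32 Å at the start of the path. Now the saddle point. The computation shows C4-C2 at 2.32 Å in the transition structure, beside C4-C1 measuring 1.34 Å in the transition state. Then I turn to the product, which has a C4-C2 separation of 1.52 Å at the product end of the path and a C4-C1 distance of 1.49 Å at the path's product end.

How high does the barrier lie, and where does the step finish? Energies now. I fix the setting: gas-phase free energy (low modes treated after Grimme, 1 atm and 298 K), with barriers counted from the starting minimum. The energies and coordinates were produced by OrbMol v2, which is a neural network potential. The step has a barrier of 6.4 kcal/mol. Last comes a -34.0 kcal/mol reaction energy between the path's two minima. The path started from one initial conformer. The potential was fitted to ωB97M-V with def2-TZVPD.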